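`Cl[C:5]1=[CH:6]C[CH:9]=[CH:3]1.Fc1ccc([CH:4]=[O:8])cc1`

Six atoms, C4, O8, C9, C3, C5 and C6, make up the ring in which the bonds change at the saddle point of `Cl[C:5]1=[CH:6]C[CH:9]=[CH:3]1.Fc1ccc([CH:4]=[O:8])cc1>>Fc1ccc([C@@H:4]2[C@@H:6]3C[C@@H:9]([CH:3]=[C:5]3Cl)[O:8]2)cc1`. The step drawn here, read from left to right, is a hetero-Diels-Alder reaction of a diene with a heterodienophile. The diene `Cl[C:5]1=[CH:6]C[CH:9]=[CH:3]1` carries chlorine on C5. Its double bonds join C5 to C6 and C3 to C9, and a methylene carbon links the two ends, C6 and C9. The heterodienophile `[O:8]=[CH:4]c1ccc(F)cc1` has its double bond between C4 and O8, and C4 also bears the fluorinated aryl ring. Two new bonds must form: C6-C4 and C9-O8. C5-C3 rises to a double bond, C6-C5 drops to a single bond, C3-C9 drops to a single bond, and C4-O8 drops to a single bond. The bicyclic product is `Fc1ccc([C@H:4]2[O:8][C@@H:9]3[CH:3]=[C:5](Cl)[C@H:6]2C3)cc1`, with chlorine still on C5.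

The saddle point and the minima on both sides were optimised at B3LYP-D3(BJ)/def2-SVP, and every other level is a single point on those geometries. How high is the barrier of this step at each level? What reaction energy does each level give? How far does each barrier stand from the one at the level of the optimisation?

The setting, unless another is named: electronic energy, B3LYP-D3(BJ)/def2-SVP, the gas phase, with a barrier measured from the separated molecules. On that footing the calculation gives a 17.5 kcal/mol barrier in electronic energy above the separated molecules at B3LYP-D3(BJ)/def2-SVP in the gas phase. Two of the single-point levels differ from each other in basis set alone. One of them yields a 25.3 kcal/mol barrier in electronic energy above the separated molecules at B3LYP/6-31G(d)//B3LYP-D3(BJ)/def2-SVP in the gas phase. The other yields a 25.9 kcal/mol barrier in electronic energy above the separated molecules at B3LYP/def2-SVP//B3LYP-D3(BJ)/def2-SVP in the gas phase. Next in the series comes a 21.4 kcal/mol barrier in electronic energy above the separated molecules at B3LYP-D3(BJ)/def2-TZVP//B3LYP-D3(BJ)/def2-SVP in the gas phase. Another functional enters with a 19.9 kcal/mol barrier in electronic energy above the separated molecules at M06-2X/6-311+G(d,p)//B3LYP-D3(BJ)/def2-SVP in the gas phase. The series closes with a 16.9 kcal/mol barrier in electronic energy above the separated molecules at PBE0-D3(BJ)/def2-TZVP//B3LYP-D3(BJ)/def2-SVP in the gas phase.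

Now the reaction energies, in the same order. The computed balance between the two sides begins with a reaction energy of -6.2 kcal/mol in electronic energy between the separate, relaxed molecules of the two sides at B3LYP-D3(BJ)/def2-SVP in the gas phase. The pair that differs in basis set gives a reaction energy of 1.0 kcal/mol in electronic energy between the separate, relaxed molecules of the two sides at B3LYP/6-31G(d)//B3LYP-D3(BJ)/def2-SVP in the gas phase and a reaction energy of 1.7 kcal/mol in electronic energy between the separate, relaxed molecules of the two sides at B3LYP/def2-SVP//B3LYP-D3(BJ)/def2-SVP in the gas phase. The series continues with a reaction energy of -0.2 kcal/mol in electronic energy between the separate, relaxed molecules of the two sides at B3LYP-D3(BJ)/def2-TZVP//B3LYP-D3(BJ)/def2-SVP in the gas phase. Then stand a reaction energy of -9.7 kcal/mol in electronic energy between the separate, relaxed molecules of the two sides at M06-2X/6-311+G(d,p)//B3LYP-D3(BJ)/def2-SVP in the gas phase and a reaction energy of -10.6 kcal/mol in electronic energy between the separate, relaxed molecules of the two sides at PBE0-D3(BJ)/def2-TZVP//B3LYP-D3(BJ)/def2-SVP in the gas phase.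

The barriers can now be set against the level of the optimisation, one single point at a time. For the first of the pair, going from B3LYP-D3(BJ)/def2-SVP to B3LYP/6-31G(d)//B3LYP-D3(BJ)/def2-SVP, in electronic energy in the gas phase, raises the barrier, counted from the separated molecules, by 7.8 kcal/mol. For its partner, going from B3LYP-D3(BJ)/def2-SVP to B3LYP/def2-SVP//B3LYP-D3(BJ)/def2-SVP, in electronic energy in the gas phase, raises the barrier, counted from the separated molecules, by 8.4 kcal/mol. For the third entry in the series, going from B3LYP-D3(BJ)/def2-SVP to B3LYP-D3(BJ)/def2-TZVP//B3LYP-D3(BJ)/def2-SVP, in electronic energy in the gas phase, raises the barrier, counted from the separated molecules, by 3.9 kcal/mol. For the next entry in the series, going from B3LYP-D3(BJ)/def2-SVP to M06-2X/6-311+G(d,p)//B3LYP-D3(BJ)/def2-SVP, in electronic energy in the gas phase, raises the barrier, counted from the separated molecules, by 2.4 kcal/mol. For the final entry, going from B3LYP-D3(BJ)/def2-SVP to PBE0-D3(BJ)/def2-TZVP//B3LYP-D3(BJ)/def2-SVP, in electronic energy in the gas phase, moves the barrier, counted from the separated molecules, by 0.6 kcal/mol: the two values count as about the same.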